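Which bonds have to be made and broken in `C[Si](C)(C)[N:9]=[N+:7]=[N-:3].C/[CH:8]=[CH:5]/C>>C[Si](C)(C)[N:9]1[N:7]=[N:3][C@H:5](C)[C@H:8]1C`, and what does each reacting atom bear in the product?

The step drawn here, read from left to right, is a 1,3-dipolar cycloaddition of an azide to an alkene.

N9-C8 forms and N3-C5 forms: these are the two new bonds, and each joins a nitrogen to a carbon. No bond breaks outright, as every pair of atoms bonded in the reactants stays bonded in the product. N9-N7 drops to a single bond. C8-C5 drops to a single bond. N7-N3 is drawn as a double bond on both sides of the arrow.

The first molecule is trimethylsilyl azide, `C[Si](C)(C)[N:9]=[N+:7]=[N-:3]`. Its silicon carries three methyl groups, and its fourth bond goes to N9. N9, N7 and N3 make an unbranched chain of three nitrogens, drawn with a double bond at each link. N7 bears a formal plus charge, N3 bears a formal minus charge, and the molecule as a whole is neutral. The trimethylsilyl group is the only substituent on the chain, and it stands on N9, while N3 bears nothing beyond its bond to N7.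

The second molecule is the alkene `C/[CH:8]=[CH:5]/C`. C8 and C5 are its two doubly bonded carbons. Each of them carries one hydrogen and one methyl group, and the two methyl groups are drawn trans across C8-C5.

The product, `C[C@@H:8]1[C@@H:5](C)[N:3]=[N:7][N:9]1[Si](C)(C)C`, holds a five-membered ring of N9, N7, N3, C5 and C8. N9 keeps the trimethylsilyl group, N7 and N3 carry no formal charge, and C5 and C8 each bear one hydrogen and one methyl group and are drawn as stereocentres.

In this class two molecules meet at the saddle point; level, geometries and harmonic frequencies: B3LYP-D3(BJ)/def2-SVP; ideal gases, 298.15 K, 1 atm each; barriers count from the separated molecules. The Gibbs free energy of activation is the electronic barrier plus the changes in zero-point energy and thermal enthalpy, plus the entropy term, which is minus the temperature times the change in entropy. This reaction's barrier: 17.8 kcal/mol in electronic energy, 31.0 kcal/mol in free energy; the correction is +13.2 kcal/mol. Two molecules become one unit at the saddle point, so free motion turns into vibration: the entropy term alone comes to +12.7 kcal/mol. Over 470 counted reactions of the class: a median of +13.9 kcal/mol, +12.9 kcal/mol to +15.1 kcal/mol for four in five; here it lies inside that range. A margin of 1.2 kcal/mol around the electronic barrier plus 13.9 kcal/mol took in at least four in five of these reactions: keep it for a further reaction. This reaction's own sum, 31.7 kcal/mol, misses the computed 31.0 kcal/mol by 0.7 kcal/mol: inside the margin.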